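In `CCO[C:1](=O)[CH-:9][N+:7](C)(C)[CH2:4][CH:8]=[CH2:2]>>CCO[C:1](=O)[C@H:9]([CH2:2][CH:8]=[CH2:4])[N:7](C)C`, one bond has to be made, C2-C9, and one has to be broken, C4-N7. Read from the left, the reactant is an ethyl ester whose carbonyl carbon C1 is joined to C9. C9 bears one hydrogen and a formal negative charge, and it is bonded directly to N7, which bears the formal positive charge. N7 holds four carbon substituents: C9, two methyl groups and the methylene carbon C4. From C4 the chain runs on to C8, and C8 is doubly bonded to the terminal carbon C2. Following the bonds from C9, one passes N7, C4 and C8 and arrives at C2, so the two atoms that must become bonded are the two ends of one chain.

What else has to change once those two bonds are settled? C4 has a bond to nitrogen in the reactant and none in the product, while C2 carries a new bond to C9. Carbon valence fixes the remainder: C2-C8 drops to a single bond and C8-C4 rises to a double bond. The allyl group is still an allyl group as drawn, but it is attached through its other end, and C4 is now the terminal methylene carbon.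

The product has no formal charges. N7 is a tertiary amine nitrogen that holds C9 and the two methyl groups. C9 now bears four different groups, namely hydrogen, the ester group, the dimethylamino group and the allyl group, and the product is drawn as one configuration at that centre. C1 stays on C9 and the ester group is drawn alike on both sides. All of this happens in one step, across one saddle point. How high is that saddle point?

Energies are electronic, at B3LYP-D3(BJ)/def2-SVP; the barrier is counted from the minimum at the reactant end of the path; each number in a solvent rests on single points at the gas-phase geometries and is set against the gas phase; 0.5 kcal/mol or less counts as about the same. For this step the calculation finds a barrier of 3.7 kcal/mol in the gas phase. In the conductor-like model acetonitrile raises the barrier by 3.5 kcal/mol and toluene raises it by 2.0 kcal/mol. In SMD acetonitrile raises the barrier by 3.8 kcal/mol and toluene raises it by 1.6 kcal/mol. For each solvent the two continuum models, the conductor-like one and SMD, give barriers within 0.5 kcal/mol of each other. By charge is meant the IAO charge. The labelled atoms are the carbonyl carbon C1, the terminal alkene carbon C2, the methylene carbon C4, the nitrogen N7, the alkene carbon C8 and the ester-bearing carbon C9; at them C2-C9 forms, C4-N7 breaks, C2-C8 drops to a single bond and C8-C4 rises to a double bond. At the transition state the labelled atoms bear about as much charge, signs aside, as at the reactant end of the path. In every 100 steps computed alike whose labelled atoms bear about as much charge, signs aside, at the transition state, acetonitrile in the conductor-like model lowers the barrier in 54, raises it in 13 and leaves it about the same in 33: this step belongs to the 13 with the higher barrier; in SMD acetonitrile raises this step's barrier.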